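`C=[C:2]=[C:1]([OH:8])[C:4]1(C)CO1>>[H]/[O+:8]=[C-:1]/[C:2](=C)[C:4]1(C)CO1`

As drawn, an allene bearing a hydroxyl group and a methyl-substituted epoxide ring on the same carbon turns into a hydroxycarbene drawn with charges, the epoxide ring now standing on the former central allene carbon. One bond forms, C4-C2, and one breaks, C4-C1. Is the central carbon of the allene at its most positive at the transition state, of the three places along the path?

Atom by atom, the IAO charge, at B3LYP-D3(BJ)/def2-SVP, in e at the reactant end of the path, then at the transition state, then at the product end: O8 -0.47, -0.45, -0.38; C1 0.14, -0.07, -0.09; C4 0.19, 0.24, 0.20; C2 -0.03, 0.08, -0.04.

C2 is the central allene carbon, flanked by the terminal methylene group and by the hydroxyl-bearing carbon, and at the transition state C2 is more positive than at the reactant end of the path, by 0.11 e, and than at the product end, by 0.12 e. C1 is the carbon that holds the hydroxyl group and, at the start, the epoxide ring; in the calculation the largest shift toward negative charge among the labelled atoms on the way to the transition state is C1's: 0.21 e.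

Bond by bond, the Wiberg order (IAO basis, at B3LYP-D3(BJ)/def2-SVP) at the reactant end of the path, the transition state, the product end: C4-C2 0.01, 0.45, 0.97; C4-C1 0.96, 0.43, 0.02; C1-O8 1.02, 1.12, 1.37; C1-C2 1.80, 1.51, 1.13.

The quaternary epoxide carbon C4, with its methyl group, is the atom that changes neighbours, and the three carbons C1, C2 and C4 make up a three-membered ring at the saddle point, with the C1-O8 bond to the hydroxyl oxygen lying outside that ring. The transition state has a single imaginary frequency of 635i cm-1; of the stretching of the two forming and breaking bonds in that mode C4-C2 makes up the largest share, 57%.

The Wiberg orders of an atom's own changing bonds, summed at the reactant end of the path, then at the transition state, then at the product end: C2 (C4-C2 and C1-C2): 1.81, 1.96, 2.10, with a value at the transition state that is neither its lowest nor its highest by as much as 0.10; C1 (C4-C1, C1-O8 and C1-C2): 3.78, 3.06, 2.52, with a value at the transition state that is neither its lowest nor its highest by as much as 0.10.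

Where a labelled carbon or hydrogen atom with two or more changing bonds is more positive at the transition state than at either end of the path, the sum of these bonds' orders is lowest at the transition state, by 0.10 or more against both ends, in 84 of every 100 such atoms in the steps computed for this set as this one was, neither lowest nor highest by that much in 15, and highest in 1; C2 belongs to the 15 in which it is neither.

For the passage of the epoxide carbon C4 along the allene, the computed path shows a barrier of 65.1 kcal/mol in electronic energy above the minimum at the reactant end of the path at ωB97M-V/def2-TZVP//B3LYP-D3(BJ)/def2-SVP in the gas phase.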